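Which groups sit on and next to the reacting atoms in `C/[N+:4]([CH2-:7])=[CH:9]\C#N.C1CC1[C:6]#[CH:5]>>C[N:4]1[CH2:7][CH:5]=[C:6](C2CC2)[C@@H:9]1C#N`?

As drawn, from left to right, this step is a 1,3-dipolar cycloaddition of an azomethine ylide to an alkyne.

What does the ylide `[CH2-:7]/[N+:4](C)=[CH:9]/C#N` carry? Its nitrogen N4 bears a methyl group and a formal positive charge. C7 is a methylene end with a formal negative charge, bound to N4. C9, joined to N4 by a double bond, carries one hydrogen and a cyano group.

What does the alkyne `[CH:5]#[C:6]C1CC1` carry? C5 is its terminal carbon and bears one hydrogen. C6 bears a cyclopropyl group.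

What stands on the product side? The single molecule `C[N:4]1[CH2:7][CH:5]=[C:6](C2CC2)[C@@H:9]1C#N` has a five-membered ring made up of N4, C7, C5, C6 and C9, and it has no formal charges. C9 is drawn as a stereocentre, with one configuration given.

Which bonds are new, and which are gone? Two bonds form. C9-C6 joins the cyano-bearing carbon to the cyclopropyl-bearing carbon, and C7-C5 joins the methylene end to the hydrogen-bearing alkyne carbon. No bond breaks as drawn. C6-C5, a triple bond in the alkyne, is a double bond in the ring, and the nitrogen-carbon double bond of the ylide is a single bond there.

The geometries come from B3LYP-D3(BJ)/def2-SVP and stay the same at both levels; by reaction energy is meant the difference between the separate, relaxed molecules of the two sides; all energies are electronic energies in the gas phase.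

This step's reaction energy is -73.1 kcal/mol at B3LYP-D3(BJ)/def2-SVP and -77.8 kcal/mol at ωB97M-V/def2-TZVP, a shift of -4.7 kcal/mol.

Over 482 counted steps of this class, shifts run from -5.5 kcal/mol to -1.4 kcal/mol in eight cases of ten, with a median of -3.8 kcal/mol; this step is among those counted and lies inside that span.

As to a further step of the class, the class's rule gives that step's reaction energy at ωB97M-V/def2-TZVP as the one at B3LYP-D3(BJ)/def2-SVP less 3.8 kcal/mol, allowing 2.4 kcal/mol, that span's farthest reach from its median; that margin is on the change of level alone.

Applied to this step, the rule turns -73.1 kcal/mol into -76.9 kcal/mol (less 3.8 kcal/mol), where ωB97M-V/def2-TZVP gives -77.8 kcal/mol; the two values lie 0.9 kcal/mol apart, inside the margin.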